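`C[C:5](C)=[S+:8][O-:2].C1COC([C:4]#[CH:3])O1`

I start with what sits on the reacting atoms. C5 carries two methyl groups and a double bond to S8, and S8 carries O2, which bears the negative charge as drawn. On the other partner, C3 is the bare end of the triple bond, with one hydrogen. C4 is the inner end and carries the acetal ring, a five-membered ring with two oxygens. I write the step down: `C[C:5](C)=[S+:8][O-:2].C1COC([C:4]#[CH:3])O1>>C[C:5]1(C)[S:8][O:2][CH:3]=[C:4]1C1OCCO1`.

As drawn, from left to right, this step is a 1,3-dipolar cycloaddition of a sulfine (a thiocarbonyl oxide) to an alkyne.

Now the bonds. C5-C4 forms and O2-C3 forms, so a new ring closes. That ring holds five atoms: C5, S8, O2, C3 and C4. C5-S8 drops to a single bond. The product keeps a double bond between C3 and C4. I commit to that drawing and turn to the height of the climb.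

From the structures alone, there is a forecast to set down. The forecaster reasoned that the acetal ring would do little to activate the alkyne. It expected an orbital gap that would not be small. The forecaster expected the two methyl groups to raise the barrier by pressing against the acetal ring as C5 approaches C4. It expected a further cost from the sulfine losing its planarity. For the energy of the whole step, the forecaster reasoned that two strong sigma bonds would be gained at the cost of the alkyne pi bond and the carbon-sulfur pi bond. It thought that the two weak heteroatom bonds of the new ring would hold back the gain.

Now I need numbers, so I fix the ground they stand on. What follows is electronic energy at ωB97M-V/def2-TZVP on geometries from B3LYP-D3(BJ)/def2-SVP in the gas phase wherever nothing else is named, with each barrier counted from the complex of the two partners. The saddle point comes out with a barrier of 28.3 kcal/mol in electronic energy above the complex of the two partners at ωB97M-V/def2-TZVP//B3LYP-D3(BJ)/def2-SVP in the gas phase. The blind forecast of 24.0 kcal/mol for the barrier in electronic energy above the complex of the two partners at ωB97M-V/def2-TZVP//B3LYP-D3(BJ)/def2-SVP in the gas phase was 4.3 kcal/mol too low.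

I go on to the next kind of energy. The same saddle point stands at a barrier of 28.7 kcal/mol in electronic energy with zero-point energy above the complex of the two partners at ωB97M-V/def2-TZVP//B3LYP-D3(BJ)/def2-SVP in the gas phase. Going from electronic energy to electronic energy with zero-point energy at B3LYP-D3(BJ)/def2-SVP in the gas phase moves the barrier, counted from the complex of the two partners, by 0.4 kcal/mol, which counts as about the same. Then I write down a barrier of 27.6 kcal/mol in enthalpy above the complex of the two partners at ωB97M-V/def2-TZVP//B3LYP-D3(BJ)/def2-SVP in the gas phase. On to free energy, where I get a barrier of 31.8 kcal/mol in free energy (harmonic, 1 atm) above the complex of the two partners at ωB97M-V/def2-TZVP//B3LYP-D3(BJ)/def2-SVP in the gas phase. Going from electronic energy to free energy (harmonic, 1 atm) at B3LYP-D3(BJ)/def2-SVP in the gas phase raises the barrier, counted from the complex of the two partners, by 3.5 kcal/mol. Treating the low modes differently, I arrive at a barrier of 30.6 kcal/mol in free energy (low modes after Grimme, 1 atm) above the complex of the two partners at ωB97M-V/def2-TZVP//B3LYP-D3(BJ)/def2-SVP in the gas phase.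

One choice remains. The standard state of a free energy names the reference concentration at which each dissolved species is counted. With the molar reference, the step has a barrier of 31.8 kcal/mol in free energy (harmonic, 1 M) above the complex of the two partners at ωB97M-V/def2-TZVP//B3LYP-D3(BJ)/def2-SVP in the gas phase. The low-mode treatment there has a barrier of 30.6 kcal/mol in free energy (low modes after Grimme, 1 M) above the complex of the two partners at ωB97M-V/def2-TZVP//B3LYP-D3(BJ)/def2-SVP in the gas phase.

Where does the step lead? I note a reaction energy in electronic energy between the minima at the two ends of the path at B3LYP-D3(BJ)/def2-SVP in the gas phase that comes to -53.7 kcal/mol. I also note a reaction energy in electronic energy between the minima at the two ends of the path at ωB97M-V/def2-TZVP//B3LYP-D3(BJ)/def2-SVP in the gas phase that comes to -44.7 kcal/mol. The blind forecast of -36.0 kcal/mol for the reaction energy in electronic energy between the minima at the two ends of the path at ωB97M-V/def2-TZVP//B3LYP-D3(BJ)/def2-SVP in the gas phase was 8.7 kcal/mol too high.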